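`C/[N:6]=[N+:3](\C)[N-:9]C(=O)C(F)(F)F.c1ccc([C:8]#[CH:7])nc1`

The bonds to be made here are N6-C8 and N9-C7, and this is the reaction that makes them: `C/[N:6]=[N+:3](\C)[N-:9]C(=O)C(F)(F)F.c1ccc([C:8]#[CH:7])nc1>>C[N:6]1[N:3](C)[N:9](C(=O)C(F)(F)F)[CH:7]=[C:8]1c1ccccn1`. As drawn, from left to right, this step is a 1,3-dipolar cycloaddition of an azimine to an alkyne.

You have two partners on the left, so read them one at a time. In `C/[N:6]=[N+:3](\C)[N-:9]C(=O)C(F)(F)F` three nitrogens stand in a chain: N6 carries a methyl group and a double bond to N3, N3 carries the second methyl group and the formal positive charge, and N9 carries the formal negative charge and the trifluoroacetyl group. In `c1ccc([C:8]#[CH:7])nc1` the triple bond joins C8 and C7; C8 is bonded to the pyridine ring, and C7 carries the terminal hydrogen.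

No bond breaks as drawn. N6-N3 drops to a single bond, and C8-C7 goes from a triple to a double bond. Now count the atoms in `C[N:6]1[N:3](C)[N:9](C(=O)C(F)(F)F)[CH:7]=[C:8]1c1ccccn1`: N6, N3, N9, C7 and C8 make a five-membered ring, with the pyridine ring on C8 and the trifluoroacetyl group on N9.

Two conventions for what comes next. What follows is electronic energy at B3LYP-D3(BJ)/def2-SVP in the gas phase wherever nothing else is named, with each barrier counted from the complex of the two partners. Also, charges are IAO charges and bond orders are Wiberg bond orders in the IAO basis.

Now keep your eye on N6 and C8, and on N9 and C7, as you walk the path: at 3% of the stretch of the path in which the bonds change the electronic energy at B3LYP-D3(BJ)/def2-SVP in the gas phase is 9.1 kcal/mol above the complex of the two partners, with N6-C8 at 2.67 Å (bond order 0.05), N9-C7 at 2.49 Å (0.07).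

Where does the transition state lie? The transition state comes at 40% of the stretch of the path in which the bonds change. How far have the bond changes come there? Judged by how far the bond changes have come, the transition state is early. And how high is it? The calculation gives a barrier of 16.4 kcal/mol in electronic energy above the complex of the two partners at B3LYP-D3(BJ)/def2-SVP in the gas phase. Beside it stands a barrier of 18.7 kcal/mol in electronic energy above the complex of the two partners at ωB97M-V/def2-TZVP//B3LYP-D3(BJ)/def2-SVP in the gas phase.

How many stages does the path have? The path has a single stage. Do N6-C8 and N9-C7 change together or one after the other? N6-C8 is half changed at 60% of the stretch of the path in which the bonds change, and N9-C7 is half changed at 50% of that stretch.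

Turn back to N6 and C8, and to N9 and C7: at 96% of the stretch of the path in which the bonds change the electronic energy at B3LYP-D3(BJ)/def2-SVP in the gas phase is 25.9 kcal/mol below the complex of the two partners, with N6-C8 at 1.52 Å (bond order 1.00), N9-C7 at 1.49 Å (0.95). At 96% of that stretch the path is not yet at its end: the energy there lies 28.5 kcal/mol above the minimum at the product end of the path. The step as a whole has a -54.4 kcal/mol reaction energy in electronic energy between the minima at the two ends of the path at B3LYP-D3(BJ)/def2-SVP in the gas phase.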